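`[CH2:8]=[S+:4][O-:5].O=C(c1ccco1)[CH:2]=[CH2:1]>>O=C(c1ccco1)[C@@H:2]1[O:5][S:4][CH2:8][CH2:1]1`

`[CH2:8]=[S+:4][O-:5].CC(C)C(=O)[CH:2]=[CH2:1]>>CC(C)C(=O)[C@H:2]1[O:5][S:4][CH2:8][CH2:1]1`

As drawn, from left to right, either reaction is a 1,3-dipolar cycloaddition of a sulfine (a thiocarbonyl oxide) to an alkene.

The single change between the two structures lies in the group on the ketone carbonyl carbon: the 2-furyl member carries a furan ring there, joined through the ring carbon next to the ring oxygen, and the isopropyl member carries an isopropyl group, joined through its central carbon. The sulfine in both reactions has a methylene carbon, C8, doubly bonded to sulfur S4, and S4 singly bonded to oxygen O5; S4 bears the formal positive charge and O5 the formal negative one. The alkene in both is a vinyl ketone: terminal carbon C1 is doubly bonded to C2, and C2 is bonded to the carbonyl carbon. Two bonds form, C8-C1 and O5-C2. C1-C2 drops to a single bond and C8-S4 drops to a single bond; no bond breaks as drawn. The changed group sits on no reacting atom: the carbonyl carbon stands next to C2, and the group lies one bond further off. Each product is a neutral, saturated five-membered ring running C2, O5, S4, C8, C1, with the acyl group of its member on C2.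

The geometries come from B3LYP-D3(BJ)/def2-SVP for both kinds of energy, the harmonic frequencies from the same level; which barrier is the lower is said only for gaps over 1.0 kcal/mol; the zero of both barriers is the separated molecules; the level and the medium stay the same throughout: B3LYP-D3(BJ)/def2-SVP, in the gas phase; a free energy here means 298.15 K and an ideal gas at 1 atm for every molecule; the free energy, unlike the electronic energy, counts that two separate molecules give up free motion to reach one saddle point.

For the 2-furyl member the barrier in electronic energy is 3.3 kcal/mol, for the isopropyl member it is 2.3 kcal/mol: the two lie 1.0 kcal/mol apart, too close to call.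

The 2-furyl member's barrier stands at 17.7 kcal/mol and the isopropyl member's at 16.6 kcal/mol in free energy: the isopropyl member has the lower barrier, by 1.1 kcal/mol.

Going from electronic energy to free energy, the barrier of the 2-furyl member moves by +14.4 kcal/mol, that of the isopropyl member by +14.3 kcal/mol; the gap, the isopropyl member's barrier less the 2-furyl member's, goes from -1.0 kcal/mol to -1.1 kcal/mol: a move of 0.1 kcal/mol.

Among 436 counted pairs that 356 reactions of the class form, a single barrier moves by a median of 14.8 kcal/mol, the gap of a pair by a median of 0.4 kcal/mol, signs left aside; eight of ten gaps stay within 0.8 kcal/mol; where the gap is called in electronic energy, in 297 pairs, the order holds in free energy in 245, turns in none and is too close to call in 52; the count takes in this pair too.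

As for a further pair of this class, what the gap is in electronic energy serves as the estimate in free energy, and eight of ten stay within 0.8 kcal/mol of that; a single barrier is another matter: its median move, 14.8 kcal/mol, is at least twice the gap's, 0.4 kcal/mol; none of these numbers says how accurate the harmonic treatment is.

This pair's own move of the gap, 0.1 kcal/mol, lies within the 0.8 kcal/mol that covers eight cases of ten; in electronic energy the two are too close to call; in free energy the isopropyl member has the lower barrier.

How often such an estimate holds was counted on some computed cases of the class; for further cases it may hold less often.

Oxidised sulfur needs a larger basis than def2-SVP. Outside that comparison, on the same geometries, the more reliable ωB97M-V/def2-TZVP gives electronic barriers of 14.8 kcal/mol for the 2-furyl member and 14.0 kcal/mol for the isopropyl member.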